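Which bonds have to be made and which broken in `C[N+:9](C)(C)[N-:1][C:6](=[O:7])[c:2]1ccc(Cl)cc1>>C[N:9](C)C.Clc1cc[c:2]([N:1]=[C:6]=[O:7])cc1`? C2-N1 forms, while C2-C6 and N1-N9 break.

As drawn, from left to right, this step is a Curtius-type rearrangement of an N-acyl aminimide, the carbon group passing from the acyl carbon to nitrogen as the tertiary amine leaves.

What does the reactant carry at its reacting atoms? N9 bears three methyl groups and a positive formal charge, and it is bonded to N1, which bears a negative formal charge. N1 is also bonded to the acyl carbon C6. C6 holds a double bond to O7 and a single bond to C2, a carbon of the benzene ring. The ring has a chlorine atom para to C2.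

What becomes of N9? It departs with its three methyl groups as neutral trimethylamine, `C[N:9](C)C`, and N1 and N9 both end without a formal charge.

What is new in the other product, `[O:7]=[C:6]=[N:1][c:2]1ccc(Cl)cc1`? The ring carbon C2 now bears N1 in place of C6. C6-N1 rises to a double bond, and C6 becomes the central carbon of an isocyanate group, doubly bonded to both N1 and O7.

On geometries from B3LYP-D3(BJ)/def2-SVP throughout: electronic energies in the gas phase, with barriers from the reactant at its lowest located minimum.

This step's barrier reads 35.7 kcal/mol at B3LYP-D3(BJ)/def2-SVP and 39.5 kcal/mol at ωB97M-V/def2-TZVP, a move by +3.8 kcal/mol. The median move among 33 steps of its class computed alike is +3.9 kcal/mol; eight of ten are found in the span from +3.6 kcal/mol to +5.6 kcal/mol: this step lies inside that span. Take the barrier at B3LYP-D3(BJ)/def2-SVP of a next step computed alike and add the median of its class; the barrier at ωB97M-V/def2-TZVP should lie within 1.7 kcal/mol of that: no fewer than eight of ten counted steps lay within the allowance. The bare distance between this step's two barriers is 3.8 kcal/mol; after the median is added the sum, 39.6 kcal/mol, stands 0.1 kcal/mol away, within the allowance. This step is itself among the 33 steps counted.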